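Come to the board and look at what the forecaster had in front of it, the drawing and nothing else: `C/[N+:1]([CH2-:9])=[CH:2]/C.C[Se][CH:3]=[CH2:4]>>C[Se][C@@H:3]1[CH2:9][N:1](C)[C@@H:2](C)[CH2:4]1`. As drawn, from left to right, this step is a 1,3-dipolar cycloaddition of an azomethine ylide to an alkene. Partner A is `[CH2-:9]/[N+:1](C)=[CH:2]\C`, which bears N1, C2 and C9, and partner B is `[CH2:4]=[CH:3][Se]C`, which bears C3 and C4.

What was its first thought? The forecaster thought that partner A should be a high-lying, electron-rich dipole with a small gap to a simple alkene. It reasoned that the barrier should therefore lie below that of a thermal addition of a diene to an alkene.

Now read the drawing with me. N1 carries a methyl group and stands between the two carbon ends of partner A. C9 is a bare methylene end, and C2 bears a methyl group. In partner B, C3 bears the methylseleno group and C4 is a bare methylene end. You can see that C2-C4 and C9-C3 are the two bonds that form, and that they close a ring of five atoms: N1, C2, C4, C3 and C9. C2-N1 and C4-C3, drawn double, each drop to a single bond.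

Which of the two new bonds should be the tighter one at the saddle point? The forecaster reasoned that C9 should be the more nucleophilic end of the dipole. It judged that C3 should be the alkene carbon best able to carry developing negative charge, since the polarizable selenium should stabilize an electron-rich centre next to it. It inferred that C9-C3 would then be the more advanced bond, and C2-C4 would stay longer, but that runs the usual rule backwards: negative charge develops on C3 when a nucleophile bonds to C4, not to C3 itself. The forecaster argued that both distances should be long, because so reactive a dipole should need little bond formation before the crossing point. Such a transition state would be early. The forecaster guessed a figure for the barrier and a length for each bond on this reasoning.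

So much for the drawing; now to the calculation. Before any energy, the level is ωB97M-V/def2-TZVP//B3LYP-D3(BJ)/def2-SVP in the gas phase, the energies are given in enthalpy and a barrier is counted from the complex of the two partners, unless something else is named. How does the path run? The path has a single stage, and its saddle point has a single imaginary frequency of 256i cm-1.

How high is the climb? The barrier in enthalpy above the complex of the two partners in the gas phase, always with the saddle point and the minima on both sides as optimised at B3LYP-D3(BJ)/def2-SVP, comes to 1.6 kcal/mol at B3LYP-D3(BJ)/def2-SVP, 2.3 kcal/mol at B3LYP/6-31G(d), 0.8 kcal/mol at B3LYP-D3(BJ)/6-31G(d), 2.4 kcal/mol at ωB97X-D/def2-SVP and 2.6 kcal/mol at ωB97M-V/def2-TZVP. The blind forecast of 11.0 kcal/mol for the barrier in enthalpy above the complex of the two partners at ωB97M-V/def2-TZVP//B3LYP-D3(BJ)/def2-SVP in the gas phase came out 8.4 kcal/mol too high. Once over the top, the step delivers a reaction energy of -60.1 kcal/mol at ωB97M-V/def2-TZVP//B3LYP-D3(BJ)/def2-SVP in the gas phase, in enthalpy, between the minima at the two ends of the path.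

What does it cost to bring the partners into shape for the crossing? The electronic distortion energy of partner A at B3LYP-D3(BJ)/def2-SVP in the gas phase, 6.8 kcal/mol, and that of partner B, 7.4 kcal/mol, are about the same. Against this stands an electronic interaction energy of -18.9 kcal/mol between the two distorted partners at the transition state at B3LYP-D3(BJ)/def2-SVP in the gas phase.

Now the orbitals. The gap from the HOMO of partner B to the LUMO of partner A at B3LYP-D3(BJ)/def2-SVP, 5.8 eV, is larger than the gap from the HOMO of partner A to the LUMO of partner B at B3LYP-D3(BJ)/def2-SVP, 4.0 eV. One convention before the next question: bond orders are Wiberg bond orders in the IAO basis and charges are IAO charges, at B3LYP-D3(BJ)/def2-SVP. Which way does the charge go? Partner A has given up 0.19 e of charge at the transition state, and partner B has taken up 0.19 e of charge at the transition state.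

Put a ruler on the new bonds, and you find C2-C4 measuring 2.39 Å at the transition state. The forecast of 2.38 Å for C2-C4 came out 0.01 Å too short, which counts as a hit. The ruler on the other new bond gives C9-C3 measuring 2.57 Å. The forecast of 2.20 Å for C9-C3 came out 0.37 Å too short. The guess that C9-C3 would be the tighter bond did not hold, as the two computed lengths show. Set these beside C2-C4 measuring 1.55 Å at the product end of the path and C9-C3 measuring 1.56 Å.

How far have the new bonds come? The calculation has a C2-C4 bond order of 0.28 at the transition state and a C9-C3 bond order of 0.23. The bonds of the two partners stand at a C2-N1 bond order of 1.31, a C4-C3 bond order of 1.67 and a C9-N1 bond order of 1.34. C2-C4 has made 23% of its change in bond order, and C9-C3 has made 19% of its change in bond order. On average the two forming bonds stand at 21% of their change in bond order, and the computed structure has a synchronicity of 0.90 at the transition state. As for where on the path this saddle point stands, the blind forecast that the transition state would be early holds: this is an early transition state.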